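In the step drawn as `COC(OC)[C:6](=[CH2:5])[CH2:9][O:8][C:2](OC)=[S:1]>>COC(OC)[C:6]([CH2:5][S:1][C:2](OC)=[O:8])=[CH2:9]`, one methoxy group sits on C2, a carbon bearing two methoxy groups sits on C6, and C5 and C9 are both methylene carbons free of any substituent. The step drawn here, read from left to right, is a [3,3] rearrangement of an O-allylic thiono compound to the S-allylic thiolo compound, drawn as one step. The reactant is one open-chain molecule with a terminal alkene: the double bond C6-C5 ends in the methylene carbon C5, and the allylic methylene carbon C9 is joined through O8 to C2. C2 is a thiocarbonyl carbon, and S1, doubly bonded to it, is a terminal atom of the reacting chain. The product is likewise one open-chain molecule and an isomer of the reactant, with the same atoms in a different connection: sulfur, formerly terminal, is the link to the allylic carbon, and O8 is the oxygen of a carbonyl group. S1-C5 is the one new bond, and it joins the sulfur to the former alkene end C5. O8-C9 breaks, and O8 stays bonded to C2 alone. C2-O8 rises to a double bond and S1-C2 drops to a single bond. C9-C6 rises to a double bond and C6-C5 drops to a single bond, which makes C9 the methylene end of the new alkene and C5 the allylic carbon. The class is one in which one molecule becomes another; a single level serves throughout, B3LYP-D3(BJ)/def2-SVP in the gas phase, for geometries and harmonic frequencies too; for both reaction energies the reactant side's energy is taken off the product side's: a difference between the reactant and the product, each at its lowest located minimum; 298.15 K, every species an ideal gas at 1 atm. This step's reaction energy: -13.7 kcal/mol in electronic energy, -14.6 kcal/mol in free energy; the correction is -0.9 kcal/mol. By itself the entropy term is -0.4 kcal/mol: no molecule is gained or lost, so little free motion is traded for vibration or back; beside the entropy term stands -0.5 kcal/mol of zero-point energy and thermal enthalpy. Whatever the class, over 14,077 computed steps in which one molecule becomes another, the largest with 26 non-hydrogen atoms, the corrections have their median at 0.0 kcal/mol; -1.7 kcal/mol to +2.8 kcal/mol holds four in five; for a step whose class is not counted, that gives: the electronic reaction energy as it stands, margin 2.8 kcal/mol. In this class by itself 344 steps are counted: a median correction of -1.0 kcal/mol, with four in five from -1.8 kcal/mol to -0.2 kcal/mol; this step's own correction lies inside that range. For a further step of the class: take 1.0 kcal/mol off its electronic reaction energy to obtain the one in free energy; margin 0.8 kcal/mol, as far as that range reaches from the median; neither margin says how accurate a reaction energy is at this level: each measures the spread of the correction. Here the rule by the count of molecules leaves -13.7 kcal/mol as it stands, and the calculation gives -14.6 kcal/mol: a gap of 0.9 kcal/mol, inside that rule's margin of 2.8 kcal/mol. The class's rule, worked likewise: -13.7 kcal/mol less 1.0 kcal/mol gives -14.7 kcal/mol, 0.1 kcal/mol from the computed -14.6 kcal/mol, inside the class's margin of 0.8 kcal/mol; on this step the class's rule is the closer of the two.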